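The ring of reacting atoms at the transition state of `CC(C)O[C@@H:6]([O:4][CH:3]=[CH2:1])[CH:7]=[CH2:9]>>CC(C)O/[CH:6]=[CH:7]\[CH2:9][CH2:1][CH:3]=[O:4]` has six members, C1, C3, O4, C6, C7 and C9, and its shape is a boat. In the reactant these six atoms are an open chain, and the drawing can be read from one end to the other. C1 is a methylene end, doubly bonded to C3; C3 is singly bonded to O4, so this part of the chain is a vinyl group on oxygen. O4 is singly bonded to C6, a stereocentre that also bears a hydrogen and the isopropoxy group, so C6 holds two oxygens. C6 is singly bonded to C7, and C7 is doubly bonded to C9, a second methylene end. C1 and C9 share no bond in the reactant, and the product has them bonded to each other. Setting the two sides of the arrow against each other, C1-C9 forms and O4-C6 breaks, in the same step. The double bonds change place as well: C3-O4 rises to a double bond, C6-C7 rises to a double bond, C1-C3 drops to a single bond and C7-C9 drops to a single bond. O4 is then the carbonyl oxygen of an aldehyde at C3. C6 is no longer a stereocentre in the product: it is an alkene carbon that still bears the isopropoxy group, and no bond of that group changes. The product is again an open chain, with the aldehyde at one end, C1 and C9 as two adjacent methylene groups in the middle, and at the other end an enol ether whose double bond C6-C7 is drawn with the oxygen on C6 and C9 on C7 cis to each other. What does the calculation give for the height of the barrier to this step?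

Each number in a solvent rests on single points at the gas-phase geometries, in electronic energy at B3LYP-D3(BJ)/def2-SVP, and is set against the gas phase; the barrier is counted from the minimum at the reactant end of the path; up to 0.5 kcal/mol counts as about the same. The calculation gives this step a barrier of 24.4 kcal/mol in the gas phase. The conductor-like model lowers the barrier by 1.6 kcal/mol in acetonitrile and lowers it by 0.9 kcal/mol in toluene. SMD lowers the barrier by 1.7 kcal/mol in acetonitrile and lowers it by 1.0 kcal/mol in toluene. Which of the two continuum models is used, the conductor-like one or SMD, moves the barrier by no more than 0.5 kcal/mol for either solvent. By charge is meant the IAO charge. The labelled atoms are C1, C3, O4, C6, C7 and C9 as drawn, the six atoms of the chain, and at them C1-C9 forms, O4-C6 breaks, C3-O4 and C6-C7 rise to double bonds, and C1-C3 and C7-C9 drop to single bonds. Signs aside, the labelled atoms bear 0.14 e more charge at the transition state than at the reactant end of the path. Of every 100 steps computed alike whose labelled atoms bear over 0.10 e more charge, signs aside, at the transition state, acetonitrile in the conductor-like model lowers the barrier in 64, leaves it about the same in 20 and raises it in 16: this step is one of the 64 with the lower barrier; in SMD acetonitrile lowers this step's barrier.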